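In the dipole `CC(C)/[CH:3]=[S+:1]/[O-:4]`, C3 carries an isopropyl group, S1 stands in the middle, and O4 is the other end. The alkene partners are `C/[CH:2]=[CH:9]\c1ccco1` and `CC/[CH:9]=[CH:2]\C`. Both carry a methyl group on C2; C9 holds the 2-furyl group in the one and the ethyl group in the other. That group is the only change between the two reactions, and it sits on an atom that gains a bond. Drawn in full, the 2-furyl reaction is `CC(C)/[CH:3]=[S+:1]/[O-:4].C/[CH:2]=[CH:9]\c1ccco1>>CC(C)[C@H:3]1[S:1][O:4][C@H:9](c2ccco2)[C@@H:2]1C`, and the ethyl reaction is `CC(C)/[CH:3]=[S+:1]/[O-:4].CC/[CH:9]=[CH:2]\C>>CC[C@H:9]1[O:4][S:1][C@H:3](C(C)C)[C@H:2]1C`. Two bonds form, C3-C2 and O4-C9, and a ring of five atoms closes through C3, S1, O4, C9 and C2. C3-S1 and C2-C9, drawn double, each drop to a single bond.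

The forecaster reasoned that the carbon-carbon bond would form ahead of the other and would leave partial positive character on C9. It reasoned that a 2-furyl group on C9 would stabilise this charge by conjugation and donation. An ethyl group should offer little of this help, since it would donate only weakly by induction and could not conjugate. The forecaster concluded that the 2-furyl member would have the lower barrier, and it reasoned that the electronic effect would decide the size of the gap.

The level is ωB97M-V/def2-TZVP//B3LYP-D3(BJ)/def2-SVP in the gas phase and the energies are given in electronic energy, unless something else is named; a barrier is counted from the separated molecules. The blind forecast that the 2-furyl member would have the lower barrier does not hold: the barrier in electronic energy above the separated molecules at ωB97M-V/def2-TZVP//B3LYP-D3(BJ)/def2-SVP in the gas phase for the ethyl member, 18.7 kcal/mol, is lower than that for the 2-furyl member, 20.9 kcal/mol. On the size of the gap, the blind forecast of 3.0 kcal/mol for the gap by which the 2-furyl member would lie below the other, both barriers taken in electronic energy above the separated molecules at ωB97M-V/def2-TZVP//B3LYP-D3(BJ)/def2-SVP in the gas phase, came out 5.2 kcal/mol too large. In the calculation, the barrier in electronic energy above the separated molecules at ωB97M-V/def2-TZVP//B3LYP-D3(BJ)/def2-SVP in the gas phase of the 2-furyl member lies 2.2 kcal/mol above that of the ethyl member.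

The transition states come next. Charges are IAO charges and bond orders are Wiberg bond orders in the IAO basis, at B3LYP-D3(BJ)/def2-SVP. The transition state is early in both members. The change was made on C9. The bonds to ask about are O4-C9, which ends there, and C3-C2. At the transition state of the 2-furyl member, C3-C2 is further along than O4-C9. How evenly do the two forming bonds change in each member? The synchronicity at the transition state of the ethyl member, 0.88, is larger than that at the transition state of the 2-furyl member, 0.67. Next come the forming bonds as a whole and the two ends of the dipole: the two members are about the same in the mean share of their change in bond order that the two forming bonds have made, the charge on C3 and the charge on O4, all at the transition state. At C9, the carbon with the varied group, the charge on C9 at the transition state of the 2-furyl member, -0.10 e, is more negative than that at the transition state of the ethyl member, -0.04 e. At C2, the carbon with the methyl group, the charge on C2 at the transition state of the 2-furyl member, -0.13 e, is more positive than that at the transition state of the ethyl member, -0.16 e. For the ring products, the reaction energy in electronic energy between the separate, relaxed molecules of the two sides at ωB97M-V/def2-TZVP//B3LYP-D3(BJ)/def2-SVP in the gas phase for the 2-furyl member, -32.4 kcal/mol, is higher than that for the ethyl member, -37.3 kcal/mol. Turning back to the barriers, the barrier in electronic energy above the separated molecules at B3LYP-D3(BJ)/def2-SVP in the gas phase for the ethyl member, 7.8 kcal/mol, and that for the 2-furyl member, 8.8 kcal/mol, are about the same.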